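As drawn, the reactant `[CH2:5]=[CH:7][CH2:9][O:3][c:1]1[cH:10][cH:2][cH:8]c(N(C)C)c1` is a benzene ring that carries an allyloxy group on C1 and a dimethylamino group two ring positions away. C10, next to C1, bears only a hydrogen and lies across the ring from the amino-bearing carbon. The allyl chain runs from O3 through C9 and C7 to the methylene end C5. In the product `[CH2:9]=[CH:7][CH2:5][C@@H:10]1[CH:2]=[CH:8]C(N(C)C)=C[C:1]1=[O:3]` the allyl group hangs from C10 by C5. The bond C10-C5 forms and O3-C9 breaks, C1-O3 rises to a double bond, and the chain's double bond moves to C9-C7. Six of the labelled atoms make up the ring at the saddle point, which here has the boat shape.

The forecaster reasoned that a boat should cost more than a chair because of eclipsing across the two changing bonds. It reasoned that the loss of the ring's cyclic conjugation would already make the climb a tall one. The amino group was expected to feed electron density to C10, and the forecaster thought that this would ease the climb somewhat. For the reaction energy, the forecaster argued that the new carbon-carbon bond and the carbonyl group would not repay what the ring gives up, so the dienone should lie above the ether. It expected conjugation from nitrogen to the carbonyl group to keep that penalty small.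

A convention comes before any value: what follows is electronic energy at ωB97M-V/def2-TZVP on geometries from B3LYP-D3(BJ)/def2-SVP in the gas phase wherever nothing else is named, with each barrier counted from the reactant at its lowest located minimum. For this saddle point the calculation finds a 43.2 kcal/mol barrier in electronic energy above the reactant at its lowest located minimum at ωB97M-V/def2-TZVP//B3LYP-D3(BJ)/def2-SVP in the gas phase. On the height of the climb, the blind forecast of 38.0 kcal/mol for the barrier in electronic energy above the reactant at its lowest located minimum at ωB97M-V/def2-TZVP//B3LYP-D3(BJ)/def2-SVP in the gas phase lies 5.2 kcal/mol under the calculated value. The blind forecast of 4.0 kcal/mol for the reaction energy in electronic energy between the separate, relaxed molecules of the two sides at ωB97M-V/def2-TZVP//B3LYP-D3(BJ)/def2-SVP in the gas phase lies 0.8 kcal/mol over the calculated value and counts as a hit.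

The kinds of energy can now be taken in turn. With vibrations at their ground level included, going from electronic energy to electronic energy with zero-point energy at B3LYP-D3(BJ)/def2-SVP in the gas phase lowers the barrier, counted from the reactant at its lowest located minimum, by 1.6 kcal/mol. The enthalpy of activation is the difference in heat content between saddle point and reactant, thermal energy included. For that quantity, going from electronic energy to enthalpy at B3LYP-D3(BJ)/def2-SVP in the gas phase lowers the barrier, counted from the reactant at its lowest located minimum, by 1.8 kcal/mol. One step on, going from electronic energy to free energy (harmonic, 1 atm) at B3LYP-D3(BJ)/def2-SVP in the gas phase moves the barrier, counted from the reactant at its lowest located minimum, by 0.9 kcal/mol, which counts as about the same. With the other treatment of the soft vibrations and the other standard state, the result is a 42.1 kcal/mol barrier in free energy (low modes after Grimme, 1 M) above the reactant at its lowest located minimum at ωB97M-V/def2-TZVP//B3LYP-D3(BJ)/def2-SVP in the gas phase.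

There remains the starting point of the count. Following the path back from the saddle point leads to a minimum of its own, and from there the optimised structures yield a 42.6 kcal/mol barrier in electronic energy above the minimum at the reactant end of the path at ωB97M-V/def2-TZVP//B3LYP-D3(BJ)/def2-SVP in the gas phase.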